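`CC(C)(C)/[C:3](=[N:2]\C)[N:7]=[N+:9]=[N-:8]>>CC(C)(C)[c:3]1[n:2](C)[n:8][n:9][n:7]1`

`C/[N:2]=[C:3](\c1cccc([N+](=O)[O-])c1)[N:7]=[N+:9]=[N-:8]>>C[n:2]1[c:3](-c2cccc([N+](=O)[O-])c2)[n:7][n:9][n:8]1`

Each of the two reactions drawn here, read from left to right, is an azide-tetrazole ring closure.

In the tert-butyl member and the 3-nitrophenyl member alike, the working end of the molecule is the same. C3 carries a double bond to N2, and N2 carries a methyl group. C3 also holds an azide chain, attached through N7 and running on through N9 to N8, with a plus charge drawn on N9 and a minus charge on N8. I read each molecule as a chain that bites back on itself: the lone end of the azide meets the imine nitrogen. N2-N8 forms, and that one new bond closes the ring. No bond breaks as drawn. With the product ring written in alternating single and double bonds, N2-C3 and N7-N9 each drop to a single bond and C3-N7 rises to a double bond.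

The one thing changed between the two reactions is the group on C3. In the tert-butyl member it is a carbon bearing three methyl groups. In the 3-nitrophenyl member it is a benzene ring joined to C3, with a nitro group at the third ring position counted from that joint. Either group stands directly on C3, an atom that forms no new bond as drawn and lies next to N2, one end of the new bond. Each product is a tetrazole, a five-membered ring of one carbon and four nitrogens, and the group on C3 comes through untouched.

Every barrier below is an electronic energy in the gas phase; a gap is called only where it is larger than 1.0 kcal/mol; the geometries come from B3LYP-D3(BJ)/def2-SVP for both levels; the two barriers have one kind of zero: the reactant at its lowest located minimum.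

The tert-butyl member's barrier stands at 15.0 kcal/mol and the 3-nitrophenyl member's at 16.8 kcal/mol at M06-2X/def2-TZVP; the gap is 1.8 kcal/mol, and the lower barrier is the tert-butyl member's.

At ωB97M-V/def2-TZVP one finds a barrier of 12.3 kcal/mol for the tert-butyl member and of 13.8 kcal/mol for the 3-nitrophenyl member; the tert-butyl member's is the lower by 1.5 kcal/mol.

From M06-2X/def2-TZVP to ωB97M-V/def2-TZVP the tert-butyl member's barrier moves by -2.7 kcal/mol and the 3-nitrophenyl member's by -3.0 kcal/mol; taken as the 3-nitrophenyl member's barrier less the tert-butyl member's, the gap is +1.8 kcal/mol at M06-2X/def2-TZVP and +1.5 kcal/mol at ωB97M-V/def2-TZVP, a move of 0.3 kcal/mol.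

Over 424 counted pairs, made of 368 reactions of this class, the median size of a barrier's move is 3.5 kcal/mol, that of a gap's move 0.1 kcal/mol; 0.1 kcal/mol or less holds for eight of ten gaps; where the gap is called at M06-2X/def2-TZVP, in 58 pairs, the order holds at ωB97M-V/def2-TZVP in 51, turns in none and is too close to call in 7; this pair is among those counted.

Where a further pair of the class comes in, what the gap is at M06-2X/def2-TZVP serves as the estimate at ωB97M-V/def2-TZVP, and 0.1 kcal/mol is what eight of ten keep within; the barriers themselves move at least twice as far: 3.5 kcal/mol in the median against 0.1 kcal/mol; these numbers are on the change of level alone, not on how true either level is.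

This pair's gap moves by 0.3 kcal/mol, beyond the 0.1 kcal/mol that eight of ten keep; the tert-butyl member has the lower barrier at M06-2X/def2-TZVP and at ωB97M-V/def2-TZVP alike: the order holds.

How often such an estimate holds was counted on some computed cases of the class; for further cases it may hold less often.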